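Start with what sits at the reacting atoms in `c1cc(C2CCC2)c[n:5]c1.C[C:4](=[O:3])[O:2][OH:7]>>c1cc(C2CCC2)c[n+:5]([O-:7])c1.C[C:4]([OH:3])=[O:2]`: N5 is the pyridine nitrogen, it carries no hydrogen, and its two ring neighbours are carbons with one hydrogen each. The cyclobutyl group, a four-carbon ring, stands on a pyridine carbon with one ring carbon between it and N5. In the other molecule, peracetic acid, O7 is the end of the peroxide link, bonded to H7 and O2. O2 joins O7 to the carbonyl carbon C4, and C4 also bears O3 as its double-bonded oxygen and a methyl group. As drawn, from left to right, this step is an oxidation of a pyridine at nitrogen to its N-oxide by a peracid.

The oxygen that ends up on the pyridine is O7: N5-O7 forms and O7-O2 breaks, with O7 passing from O2 to N5. H7 passes from O7 to O3 in the same step: O7-H7 breaks and H7-O3 forms. On the acid side, C4-O3 drops to a single bond and O2-C4 rises to a double bond. O2 is the carbonyl oxygen of the acetic acid, and O3, now holding the former H7, is its hydroxyl oxygen. In the N-oxide, N5 has three neighbours, its two ring carbons and O7, and bears a formal plus charge. O7 is bonded to N5 alone and bears a formal minus charge.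

Every structure stays as optimised in the gas phase; a solvent model changes the energy alone; the zero of every barrier is the separated molecules; the barriers told here are electronic energies, all at B3LYP-D3(BJ)/def2-SVP. For this step the calculation gives a barrier of 7.2 kcal/mol in a conductor-like polarizable continuum model of acetonitrile and of 8.6 kcal/mol in the SMD (solvation model based on density) continuum model of acetonitrile: the change of model shifts the barrier by +1.4 kcal/mol. Looking at all 55 counted steps of this class, the shifts centre on a median of +1.4 kcal/mol, with eight of ten inside +0.9 kcal/mol to +1.7 kcal/mol; this step, itself counted, lies within that span. For a further step that belongs to this class, the class's rule gives that step's barrier in the SMD model of acetonitrile as the one in the conductor-like model of acetonitrile plus 1.4 kcal/mol, in most cases within 0.5 kcal/mol, the span's greatest distance from the median; that margin is on the change of model alone. Put to this step, the rule gives 7.2 kcal/mol plus 1.4 kcal/mol, or 8.6 kcal/mol: to the tenth the barrier computed in the SMD model of acetonitrile; without the 1.4 kcal/mol of the rule the gap is 1.4 kcal/mol.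

How often such an estimate holds was counted on some computed cases of the class; for further cases it may hold less often.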